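`C[n:3]1[n:9][n:4][c:2](-c2ccc(Cc3ccccc3)o2)[n:5]1`

Two bonds have to break in this reaction, C2-N4 and N3-N9, and no new connection between atoms has to be made. The starting material, `C[n:3]1[n:9][n:4][c:2](-c2ccc(Cc3ccccc3)o2)[n:5]1`, is a tetrazole: a five-membered ring of four nitrogen atoms and one carbon atom. Going round the ring from the nitrogen that bears the methyl group, the atoms run N3, N9, N4, C2, N5, and N5 is bonded back to N3. N3 carries the methyl group. C2, the only ring carbon, carries a furan ring, attached through one of the two carbons next to the furan oxygen. The other carbon next to that oxygen carries a benzyl group, in which a methylene links the furan ring to a phenyl ring. N9, N4 and N5 carry no substituent.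

Both breaking bonds lie in the tetrazole ring, and they cut it into two pieces. N9 and N4, neighbours in the ring, leave as dinitrogen, `[N:9]#[N:4]`, where N9-N4 is drawn as a triple bond. The three remaining ring atoms stay connected as an open chain in `C[N-:3][N+:5]#[C:2]c1ccc(Cc2ccccc2)o1`. In that chain, C2-N5 is drawn as a triple bond and the link between N5 and N3 as a single bond; N5 bears a formal positive charge and N3 a formal negative charge. The methyl group stays on N3, which is now one end of the chain. The furan ring stays on C2, the other end, and its benzyl group stays where it was. One molecule goes in and two molecules come out.

A card of this reaction's class is counted over 39 reactions that we have computed ourselves, each with a path that joins its two ends; each is, as drawn, a loss of dinitrogen from a 2,5-disubstituted tetrazole to a nitrile imine; all of them have an acceptor group, an alkyl group or a substituted alkyl group as their varied group; the same holds of this reaction, which is not one of them. A barrier counts from the minimum at the reactant end of the path; all energies are electronic, at ωB97M-V/def2-TZVP//B3LYP-D3(BJ)/def2-SVP in the gas phase. From 45.7 kcal/mol to 52.9 kcal/mol run the middle eight tenths of the card's barriers; their median, 51.5 kcal/mol, is what the card estimates for this reaction. Tried on its own members, each left out in turn, the median of the others misses the calculated barrier by 2.3 kcal/mol on the mean; 79% of these estimates lie within two kcal/mol. Computed for this reaction itself, the barrier is 50.8 kcal/mol. This barrier lies inside the span in which eight of ten of the card's barriers lie. The estimate missed by 0.7 kcal/mol, too high; that is smaller than the card's mean error of 2.3 kcal/mol. At the saddle point, for C2-N4 the card's middle eight tenths run from 1.78 Å to 1.83 Å; the median of all, 1.81 Å, is the estimate; the calculated length, 1.81 Å, lies 0.00 Å from it; for N3-N9 the card's middle eight tenths run from 2.13 Å to 2.26 Å; the median of all, 2.16 Å, is the estimate; the calculated length, 2.09 Å, lies 0.07 Å from it. The saddle point is late, judged by how far the bond changes have come.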